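In `CC(=O)[N-:8][N+:6](C)=[CH2:3]` the methylene carbon C3 is doubly bonded to N6, which carries a methyl group and a formal positive charge; the neighbouring N8 carries the formal negative charge and an acetyl group. In `CC(=O)[C:2](C)=[CH2:9]` the methylene carbon C9 is doubly bonded to C2, and C2 bears a methyl group and an acetyl group. The atoms C3, N6 and N8 of one molecule and C2 and C9 of the other are the ones that end up in the ring of the product `CC(=O)[N:8]1[N:6](C)[CH2:3][C@@:2](C)(C(C)=O)[CH2:9]1`. C3-C2 forms and N8-C9 forms. C3-N6 drops to a single bond, and C2-C9 drops to a single bond. The product ring as drawn has five members, and C2 becomes a quaternary stereocentre in it. The optimised saddle point has the endo shape, with the enone s-cis. Its geometry, like those of the minima on both sides, was optimised at B3LYP-D3(BJ)/def2-SVP in the gas phase; every other level named below is a single point on these structures.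

How high is the barrier at the geometry's own level, and what do the other levels make of the same structures? By convention, energies are given in electronic energy at B3LYP-D3(BJ)/def2-SVP in the gas phase, unless something else is named, and a barrier is counted from the separated molecules. The optimisation level yields a 1.0 kcal/mol barrier in electronic energy above the separated molecules at B3LYP-D3(BJ)/def2-SVP in the gas phase. With the dispersion term left out, the calculation finds an 11.5 kcal/mol barrier in electronic energy above the separated molecules at B3LYP/def2-SVP//B3LYP-D3(BJ)/def2-SVP in the gas phase. On this term, at B3LYP-D3(BJ)/def2-SVP, in electronic energy, the D3(BJ) dispersion term lowers the barrier, counted from the separated molecules, by 10.5 kcal/mol. Next in the order of names stands a 6.1 kcal/mol barrier in electronic energy above the separated molecules at B3LYP-D3(BJ)/def2-TZVP//B3LYP-D3(BJ)/def2-SVP in the gas phase. The following two levels give a 3.5 kcal/mol barrier in electronic energy above the separated molecules at ωB97X-D/def2-SVP//B3LYP-D3(BJ)/def2-SVP in the gas phase and an 8.1 kcal/mol barrier in electronic energy above the separated molecules at ωB97X-D/def2-TZVP//B3LYP-D3(BJ)/def2-SVP in the gas phase. The series of barriers closes with a 7.3 kcal/mol barrier in electronic energy above the separated molecules at ωB97M-V/def2-TZVP//B3LYP-D3(BJ)/def2-SVP in the gas phase.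

What does ring closure release? The geometry's own level has a reaction energy in electronic energy between the separate, relaxed molecules of the two sides at B3LYP-D3(BJ)/def2-SVP in the gas phase that comes to -44.0 kcal/mol. The single points include a reaction energy in electronic energy between the separate, relaxed molecules of the two sides at B3LYP-D3(BJ)/def2-TZVP//B3LYP-D3(BJ)/def2-SVP in the gas phase that comes to -35.0 kcal/mol. A further single point has a reaction energy in electronic energy between the separate, relaxed molecules of the two sides at ωB97M-V/def2-TZVP//B3LYP-D3(BJ)/def2-SVP in the gas phase that comes to -46.3 kcal/mol.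

The shifts of the barrier come in the same order of levels. Set against B3LYP-D3(BJ)/def2-SVP, B3LYP-D3(BJ)/def2-TZVP//B3LYP-D3(BJ)/def2-SVP raises the barrier, counted from the separated molecules, by 5.1 kcal/mol, both in electronic energy in the gas phase. Set against B3LYP-D3(BJ)/def2-SVP, ωB97X-D/def2-SVP//B3LYP-D3(BJ)/def2-SVP raises the barrier, counted from the separated molecules, by 2.5 kcal/mol, both in electronic energy in the gas phase. Set against B3LYP-D3(BJ)/def2-SVP, ωB97X-D/def2-TZVP//B3LYP-D3(BJ)/def2-SVP raises the barrier, counted from the separated molecules, by 7.1 kcal/mol, both in electronic energy in the gas phase. Set against B3LYP-D3(BJ)/def2-SVP, ωB97M-V/def2-TZVP//B3LYP-D3(BJ)/def2-SVP raises the barrier, counted from the separated molecules, by 6.3 kcal/mol, both in electronic energy in the gas phase.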